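`O=[C:9]=[C:3](Cl)Cl.CC[C:2]#[C:6]Cl`

Same in both reactions: the ketene `O=[C:9]=[C:3](Cl)Cl`, an alkyne carbon C2 that carries an ethyl group, and the two bonds drawn as forming, C3-C6 and C9-C2. The chloro reaction is `O=[C:9]=[C:3](Cl)Cl.CC[C:2]#[C:6]Cl>>CC[C:2]1=[C:6](Cl)[C:3](Cl)(Cl)[C:9]1=O`, and the isobutyl reaction is `O=[C:9]=[C:3](Cl)Cl.CC[C:2]#[C:6]CC(C)C>>CC[C:2]1=[C:6](CC(C)C)[C:3](Cl)(Cl)[C:9]1=O`. Each product holds a four-membered ring with a ketone carbonyl in it. Reading the drawings: C3 keeps both chlorines, C9 keeps its oxygen, and C3-C9 drops to a single bond. C2 and C6 stay joined, in the product by a double bond.

The one change is the group on C6: a chlorine atom in one reaction, and in the other an isobutyl group, attached through its methylene carbon. This group sits directly on an atom that gains a bond, and C2, the other alkyne carbon, is its neighbour.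

Open questions for my later self. What does this swap do to the barrier? How do the two new bonds stand at the transition state in each member? What charge does C6 carry there? Where does each step end?

The setting, unless another is named: electronic energy, ωB97M-V/def2-TZVP//B3LYP-D3(BJ)/def2-SVP, the gas phase, with a barrier measured from the complex of the two partners. From the chloro member to the isobutyl member the barrier in electronic energy above the complex of the two partners at ωB97M-V/def2-TZVP//B3LYP-D3(BJ)/def2-SVP in the gas phase goes down by 5.3 kcal/mol, from 19.8 kcal/mol to 14.5 kcal/mol.

Now the transition states. Bond orders are Wiberg bond orders in the IAO basis and charges are IAO charges, at B3LYP-D3(BJ)/def2-SVP. The changed group stands on C6. The bond to look at now is C3-C6, and the one to set it against is C9-C2. Which of the two has come further in each member? At the transition state of the chloro member, C3-C6 is less advanced than C9-C2, and at the transition state of the isobutyl member, C3-C6 is less advanced than C9-C2.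

Where on the path does the saddle point sit? The transition state is early in both members. And the overall progress of the bonds, along with the charges on the other reacting carbons? The two members are about the same in the mean share of their change in bond order that the two forming bonds have made, the charge on C3, the charge on C9, the charge on C2 and the synchronicity, all at the transition state.

Now C6, the atom carrying the changed group, and its charge. The charge on C6 at the transition state of the chloro member, -0.04 e, is more negative than that at the transition state of the isobutyl member, 0.09 e.

Now the other end of the path, the two four-membered rings. The reaction energy in electronic energy between the minima at the two ends of the path at ωB97M-V/def2-TZVP//B3LYP-D3(BJ)/def2-SVP in the gas phase for the chloro member, -58.9 kcal/mol, is lower than that for the isobutyl member, -52.4 kcal/mol.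

Last pair to keep next to the barriers from before: the calculation has a 15.6 kcal/mol barrier in electronic energy above the complex of the two partners at B3LYP-D3(BJ)/def2-SVP in the gas phase for the chloro member, beside an 11.5 kcal/mol barrier in electronic energy above the complex of the two partners at B3LYP-D3(BJ)/def2-SVP in the gas phase for the isobutyl member.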